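Reading the groups straight off `N#C[C:3]1=[C:4](C#N)[C@H:6]2[CH2:7][CH2:1][C@@H:10]1[CH:5]=[C:9]2C1CCC1>>N#C[c:3]1[c:4](C#N)[cH:6][c:9](C2CCC2)[cH:5][cH:10]1.[CH2:7]=[CH2:1]`, for later me. The carbons that lose a bond at the skeleton are C6 and C10, and each of them carries one hydrogen and three carbon neighbours. C6 is joined to C4, C9 and C7; C10 is joined to C3, C5 and C1. Next to C6, C4 bears a cyano group and C9 bears a cyclobutyl group. Next to C10, C3 bears the second cyano group and C5 bears a hydrogen. C3 and C4 share a double bond, and so do C5 and C9. C7 and C1 are plain methylene carbons bonded to each other. The reactant is a dinitrile in which three two-carbon links run between C6 and C10: C4 with C3, C9 with C5, and C7 with C1. In this step C6-C7 and C10-C1 break, and the C7 and C1 link departs as ethene, the small product, in which C1-C7 rises to a double bond. The other product is a benzene, and the aromaticity of its six-membered carbon ring is what is new. In that ring, C6 and C10 each now bear a hydrogen and two ring neighbours.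

We have computed 34 reactions of this reaction's class ourselves and counted them into a card (a summary in numbers, counted over reactions of one class); as drawn, each of them is a retro-Diels-Alder loss of an alkene from a bicyclooctadiene to an arene; these reactions all start from a bicyclooctadiene with cyano groups on both carbons of one double bond and a group on the other double bond. Energies are electronic energies at ωB97M-V/def2-TZVP//B3LYP-D3(BJ)/def2-SVP in the gas phase; a barrier counts from the minimum at the reactant end of the path. The barriers on the card centre on a median of 36.8 kcal/mol and, for eight of ten, stay between 36.2 kcal/mol and 37.2 kcal/mol. As an estimate for a member left out, the median of the others has a mean absolute error of 0.4 kcal/mol; for 100% of the members it lies within two kcal/mol. For this reaction the estimate, the median of the other members, is 36.8 kcal/mol. For this reaction the calculation gives a barrier of 37.1 kcal/mol. This barrier lies at the upper edge of the span in which eight of ten of the card's barriers lie, within 0.1 kcal/mol of that end. The estimate came out 0.3 kcal/mol too low, a miss smaller than the card's mean error of 0.4 kcal/mol. The two breaking bonds go by length on the card: the shorter of each reaction with the shorter ones, the longer with the longer; at the saddle point, eight of ten of the card's reactions show the shorter breaking bond (C6-C7 here) at 2.08 Å to 2.11 Å; estimate 2.10 Å, calculation 2.11 Å; eight of ten of the card's reactions show the longer breaking bond (C10-C1 here) at 2.12 Å to 2.16 Å; estimate 2.13 Å, calculation 2.13 Å.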